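The question is where, along the path of the step `[CH2:8]=[NH+:5][CH2-:7].C[C:2]#[C:3]c1ccccc1F>>C[C:2]1=[C:3](c2ccccc2F)[CH2:7][NH:5][CH2:8]1`, the transition state lies, how high the barrier is, and what the reaction energy comes to.

The bonds change in a ring of five atoms: C8, N5 and C7 from `[CH2:8]=[NH+:5][CH2-:7]`, C2 and C3 from `C[C:2]#[C:3]c1ccccc1F`. In the chain of three, N5 stands in the middle: it carries a hydrogen and a formal positive charge, with a double bond to C8 and a single bond to C7, and C7 carries a formal negative charge. In the other reactant C2 and C3 are joined by a triple bond; C2 bears a methyl group and C3 a fluorophenyl ring. As drawn, from left to right, this step is a 1,3-dipolar cycloaddition of an azomethine ylide to an alkyne.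

Two bonds form, C8-C2 and C7-C3, and the ring closes. C8-N5 drops to a single bond. C2-C3 is drawn triple on the left and double on the right. In the drawn product N5 is neutral, the methyl group stays on C2 and the fluorophenyl ring stays on C3. The two ends of the triple bond differ, so the drawing assigns the partners: C8 goes to C2 and C7 goes to C3. The fluorine atom takes part in no bond change as drawn.

Unless the sentence names something else, read every energy as electronic energy at B3LYP-D3(BJ)/def2-SVP in the gas phase and every barrier as measured from the complex of the two partners. Bond orders are Wiberg bond orders in the IAO basis and charges are IAO charges.

The atoms to watch along the path are the two pairs that must bond, C8 with C2 and C7 with C3. How far apart do they stand near the start of the stretch, and how high is the energy there? 1% into the stretch of the path in which the bonds change, the electronic energy at B3LYP-D3(BJ)/def2-SVP in the gas phase stands at 6.5 kcal/mol above the complex of the two partners; C8-C2 is 2.83 Å long (bond order 0.06), C7-C3 is 2.89 Å long (0.04).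

C8 and C7 are the carbons of the chain, C2 and C3 those of the triple bond. Where does the transition state lie? The transition state lies at 30% of the stretch of the path in which the bonds change. How high does it stand? From the calculation comes a barrier of 8.9 kcal/mol at B3LYP-D3(BJ)/def2-SVP in the gas phase, in electronic energy, above the complex of the two partners. Beside it stands a barrier of 9.1 kcal/mol at ωB97M-V/def2-TZVP//B3LYP-D3(BJ)/def2-SVP in the gas phase, in electronic energy, above the complex of the two partners.

How far have the two forming bonds come at that point? At the transition state the two forming bonds stand, on average, at 20% of their change in bond order; under 40% counts as early and over 60% as late, so it is early; the per cent of the stretch measures something else, the place on the way. The path runs in one stage.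

What do C8, C2, C7 and C3 show at the transition state itself? 30% into the stretch of the path in which the bonds change, the electronic energy at B3LYP-D3(BJ)/def2-SVP in the gas phase stands at 8.9 kcal/mol above the complex of the two partners; C8-C2 is 2.41 Å long (bond order 0.23), C7-C3 is 2.59 Å long (0.16). At 30% of that stretch the path is not yet at its end: the energy there lies 79.5 kcal/mol above the minimum at the product end of the path. The whole step comes to a reaction energy of -70.6 kcal/mol at B3LYP-D3(BJ)/def2-SVP in the gas phase, in electronic energy, between the minima at the two ends of the path.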